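The problem as it is set: for the step `C[C:5](=O)[NH:4]/[C:7](O)=[N:2]/N>>[H]/[N:4]=[C:7](\O)[N:2](N)[C:5](C)=O`, how high is the barrier, and where between the reactant and the product does the transition state stand? The convention is this: unless something else is named, an energy here is an electronic energy at B3LYP-D3/TZVP in the gas phase, and a barrier is counted from the reactant as the data set optimised it on its own. The energies are the RGD1 data set's own, at B3LYP-D3/TZVP; the set assigned the saddle point to this reaction with a trained classifier and reports no path followed from it at a DFT level; bond orders and charges are ours, at B3LYP-D3(BJ)/def2-SVP on the data set's geometries.

What has to be known at the outset is which bonds change, and that can be read off the drawn structures. In the reactant the acetyl carbon C5 is bonded to N4, which bears a hydrogen; in the product C5 is bonded to N2, which bears the amino group. C5-N2 forms and N4-C5 breaks. N4-C7 rises to a double bond, and C7-N2 drops to a single bond. The hydrogen stays on N4 in both pictures. N4 and N2 are both bonded to C7, so the reacting atoms C5, N4, C7 and N2 close a ring of four atoms at the saddle point.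

What would a solver guess from that alone? The forecaster reasoned that a ring of four atoms would force the angles at the carbonyl carbon away from what it prefers, so the barrier should be high. It thought that the amino group on the attacking nitrogen would help the attack somewhat. The forecaster judged the product to be close to the reactant in stability, so it expected no thermodynamic push for the barrier. From that balance it expected a rather symmetric saddle point, and the forming bond should there be slightly longer than the breaking one.

Is there a push from the energy of reaction? The calculation gives a reaction energy of 0.0 kcal/mol in electronic energy at B3LYP-D3/TZVP in the gas phase (between the molecules of the two sides, each as the data set optimised it on its own).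

How high, then, is the climb? The calculation gives a barrier of 41.6 kcal/mol in electronic energy at B3LYP-D3/TZVP in the gas phase (above the reactant as the data set optimised it on its own). Set against that number, the blind forecast of 38.0 kcal/mol for the barrier in electronic energy at B3LYP-D3/TZVP in the gas phase (above the reactant as the data set optimised it on its own) came out 3.6 kcal/mol too low. For the back reaction the calculation gives a reverse barrier of 41.6 kcal/mol in electronic energy at B3LYP-D3/TZVP in the gas phase (above the product as the data set optimised it on its own).

How far apart are the atoms of the two bonds at the saddle point? In the computed geometry, C5-N2 at the transition state, 1.86 Å, is longer than N4-C5, 1.75 Å. On the forming bond: the blind forecast of 1.95 Å for C5-N2 at the transition state came out 0.09 Å too long, which counts as a hit. On the breaking bond: the forecast of 1.85 Å for N4-C5 came out 0.10 Å too long, which counts as a hit.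

Lengths alone do not say how much of a bond is there, and a sceptic asks for a measure; here by bond order is meant the Wiberg bond order in the IAO basis, by charge the IAO charge, at B3LYP-D3(BJ)/def2-SVP on the data set's geometries. The calculation gives a bond order of 0.46 for C5-N2 at the transition state and a bond order of 0.58 for N4-C5. The two bonds inside the nitrogen-carbon-nitrogen unit show a bond order of 1.41 for N4-C7 and a bond order of 1.33 for C7-N2. As shares of the whole change: C5-N2 stands at 41% of its change in bond order, and N4-C5 stands at 49% of its change in bond order. For the mean, on average the two forming and breaking bonds stand at 45% of their change in bond order. On the position the calculation says that the transition state is central.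

Where does the charge sit in the four-atom ring? The calculation gives a charge of 0.46 e on C5 at the transition state, a charge of -0.43 e on N4 and a charge of -0.28 e on N2.

In short: a barrier of 41.6 kcal/mol in electronic energy at B3LYP-D3/TZVP in the gas phase (above the reactant as the data set optimised it on its own); a central transition state.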